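The question: how does the step `CS[C@@H]1C[C@:2]2(c3ccccc3)[N:9]=[CH:3][C@H:1]1[N:7]=[N:4]2>>CS[C@@H]1C[C:2](c2ccccc2)=[N:9][CH:3]=[CH:1]1.[N:7]#[N:4]` run along its path, from the reactant end to the product end? As drawn, from left to right, this step is a retro-Diels-Alder loss of dinitrogen from the bicyclic adduct of an azine and an alkene.

The answer starts at the reactant end, with `CS[C@@H]1C[C@:2]2(c3ccccc3)[N:9]=[CH:3][C@H:1]1[N:7]=[N:4]2`. Two bridgehead carbons, C1 and C2, are joined by three bridges of two atoms each. C2 carries the phenyl group and C1 a hydrogen. One bridge is the nitrogen pair N7 and N4, joined by a double bond, with N4 on C2 and N7 on C1. Another bridge is N9 and C3, also joined by a double bond, with N9 on C2 and C3 on C1. The remaining bridge holds a methylene group on C2 and, on C1, the carbon that bears the methylsulfanyl group. Each ring of the bicycle is six-membered.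

As drawn, two bonds break, C2-N4 and N7-C1, and the nitrogen pair leaves as `[N:7]#[N:4]`. What remains is `CS[C@@H]1C[C:2](c2ccccc2)=[N:9][CH:3]=[CH:1]1`, whose ring keeps C1, C3, N9 and C2. The drawing also moves the double bonds: C3-N9 drops to a single bond, C2-N9 rises to a double bond, C1-C3 rises to a double bond, and N4-N7 rises to a triple bond.

In what comes next, the bond orders are of Wiberg's kind, in the IAO basis. Energies are given in electronic energy at B3LYP-D3(BJ)/def2-SVP in the gas phase, unless something else is named, and a barrier is counted from the minimum at the reactant end of the path.

The bonds to watch are C2-N4 and N7-C1. In the calculation, 2% into the stretch of the path in which the bonds change, the electronic energy at B3LYP-D3(BJ)/def2-SVP in the gas phase stands at 1.4 kcal/mol above the minimum at the reactant end of the path; C2-N4 is 1.60 Å long (bond order 0.83), N7-C1 is 1.56 Å long (0.87).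

Where does the transition state lie? The transition state lies at 23% of the stretch of the path in which the bonds change. The climb to that saddle point comes out as a barrier in electronic energy above the minimum at the reactant end of the path at B3LYP-D3(BJ)/def2-SVP in the gas phase that comes to 5.3 kcal/mol. Beside it, the calculation gives a barrier in electronic energy above the minimum at the reactant end of the path at ωB97M-V/def2-TZVP//B3LYP-D3(BJ)/def2-SVP in the gas phase that comes to 8.6 kcal/mol.

How far have the two breaking bonds come at the transition state? The two breaking bonds have made 35% of their change in bond order at the transition state, on average: by that measure (under 40% early, over 60% late) it is early; where it lies on the way, in per cent of the stretch, is another measure. At the transition state, C2-N4 and N7-C1 are about equally far along.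

Do C2-N4 and N7-C1 change together or one after the other? Along the path C2-N4 and N7-C1 change together. Along the path the bonds change in one stage. For each bond, the midpoint of its change can be placed on the stretch. C2-N4 reaches half of its change at 32% of the stretch of the path in which the bonds change, and N7-C1 reaches half of its change at 34% of that stretch.

Now the view moves on to C2 and C1, the atoms that hold the nitrogen pair. In the computed path, 74% into the stretch of the path in which the bonds change, the electronic energy at B3LYP-D3(BJ)/def2-SVP in the gas phase stands at 17.1 kcal/mol below the minimum at the reactant end of the path; C2-N4 is 2.29 Å long (bond order 0.10), N7-C1 is 2.31 Å long (0.11). By the calculation, the point at 74% of that stretch is not the path's end: its energy stands 24.6 kcal/mol above the minimum at the product end of the path. The step as a whole has a -41.7 kcal/mol reaction energy in electronic energy between the minima at the two ends of the path at B3LYP-D3(BJ)/def2-SVP in the gas phase.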